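`C[C:10]1=[C:11](C=O)[C@@H:4]2[O:2][C:9](=O)[C@@:5]1(F)[CH:7]=[CH:8]2`

Look at what sits on the reacting atoms. C5 carries a fluorine and is bonded to the carbonyl carbon C9, and C4 carries one hydrogen and is bonded to the ring oxygen O2. Next door, C10 bears a methyl group and C11 bears a formyl group.

Here is the step as drawn: `C[C:10]1=[C:11](C=O)[C@@H:4]2[O:2][C:9](=O)[C@@:5]1(F)[CH:7]=[CH:8]2>>O=[C:9]=[O:2].C[c:10]1[c:5](F)[cH:7][cH:8][cH:4][c:11]1C=O`.

As drawn, from left to right, this step is a retro-Diels-Alder loss of carbon dioxide from the bicyclic adduct of a 2-pyrone and an alkyne.

Which bonds go? C5-C9 and C4-O2 break, and the bridge leaves as carbon dioxide. What remains is a ring of six carbons, C4, C5, C7, C8, C10 and C11, with the methyl, fluoro and formyl groups still in place.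

What would you expect from the structures alone? The forecaster reasoned that the bicyclic lactone would give up a poorly conjugated ester. It expected very stable products in the linear molecule and the conjugated ring. The reaction should therefore lie heavily on the product side. The forecaster thought the saddle point would already enjoy part of the stabilisation of the forming ring. That share should lower the cost of stretching the two bonds. The forecaster judged that the fluorinated C5 would weaken its bond to C9. It expected the formyl group on C11 to help as well. So the barrier should stay below that of less driven cases.

How high is the climb, then? Energies are given in electronic energy at ωB97M-V/def2-TZVP//B3LYP-D3(BJ)/def2-SVP in the gas phase, unless something else is named, and a barrier is counted from the reactant at its lowest located minimum. The calculation gives a barrier of 19.7 kcal/mol in electronic energy above the reactant at its lowest located minimum at ωB97M-V/def2-TZVP//B3LYP-D3(BJ)/def2-SVP in the gas phase. The blind forecast of 28.0 kcal/mol for the barrier in electronic energy above the reactant at its lowest located minimum at ωB97M-V/def2-TZVP//B3LYP-D3(BJ)/def2-SVP in the gas phase came out 8.3 kcal/mol too high.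

Does the starting point of the count matter? Shift it, and the calculation has a barrier of 17.6 kcal/mol in electronic energy above the minimum at the reactant end of the path at ωB97M-V/def2-TZVP//B3LYP-D3(BJ)/def2-SVP in the gas phase.

Now keep the geometries and swap the level. With the saddle point and the minima on both sides kept as optimised at B3LYP-D3(BJ)/def2-SVP, the barrier in electronic energy above the reactant at its lowest located minimum in the gas phase comes to 14.5 kcal/mol at B3LYP-D3(BJ)/def2-SVP, 14.3 kcal/mol at B3LYP/6-31G(d), 14.0 kcal/mol at B3LYP-D3(BJ)/6-31G(d), 19.8 kcal/mol at M06-2X/6-311+G(d,p) and 19.7 kcal/mol at ωB97M-V/def2-TZVP. Take the shifts in turn. Set against B3LYP-D3(BJ)/def2-SVP, B3LYP/6-31G(d)//B3LYP-D3(BJ)/def2-SVP moves the barrier, counted from the reactant at its lowest located minimum, by 0.2 kcal/mol, which counts as about the same, both in electronic energy in the gas phase. Next, set against B3LYP-D3(BJ)/def2-SVP, B3LYP-D3(BJ)/6-31G(d)//B3LYP-D3(BJ)/def2-SVP moves the barrier, counted from the reactant at its lowest located minimum, by 0.5 kcal/mol, which counts as about the same, both in electronic energy in the gas phase. Then, set against B3LYP-D3(BJ)/def2-SVP, M06-2X/6-311+G(d,p)//B3LYP-D3(BJ)/def2-SVP raises the barrier, counted from the reactant at its lowest located minimum, by 5.3 kcal/mol, both in electronic energy in the gas phase.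

Where does the step lead? The path ends with a reaction energy in electronic energy between the minima at the two ends of the path at ωB97M-V/def2-TZVP//B3LYP-D3(BJ)/def2-SVP in the gas phase that comes to -48.8 kcal/mol. The same path has a reaction energy in electronic energy between the minima at the two ends of the path at B3LYP-D3(BJ)/def2-SVP in the gas phase that comes to -53.7 kcal/mol. The separated products give a reaction energy in electronic energy between the separate, relaxed molecules of the two sides at ωB97M-V/def2-TZVP//B3LYP-D3(BJ)/def2-SVP in the gas phase that comes to -43.8 kcal/mol. The blind forecast of -55.0 kcal/mol for the reaction energy in electronic energy between the separate, relaxed molecules of the two sides at ωB97M-V/def2-TZVP//B3LYP-D3(BJ)/def2-SVP in the gas phase came out 11.2 kcal/mol too low.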